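`CC(=O)c1ccc([C@@H:5]2[CH:1]=[CH:3][CH2:4][S@@:2](=O)[O:6]2)cc1`

The bonds to reckon with are C4-S2 and C5-O6: both break in `CC(=O)c1ccc([C@@H:5]2[CH:1]=[CH:3][CH2:4][S@@:2](=O)[O:6]2)cc1>>CC(=O)c1ccc(/[CH:5]=[CH:1]\[CH:3]=[CH2:4])cc1.O=[S:2]=[O:6]`. The step drawn here, read from left to right, is a retro-hetero-Diels-Alder loss of sulfur dioxide from a sultine to a diene. The reactant is a six-membered ring made of C5, C1, C3, C4, S2 and O6. C1 and C3 carry the ring's one double bond, and each bears one hydrogen. C4 is a methylene carbon that joins C3 to S2. S2 is the ring's sulfur: it is bound to C4 and O6 and carries one further oxygen, double-bonded and outside the ring. O6 links S2 to C5. C5 bears one hydrogen and an aryl group, a benzene ring with an acetyl group in the para position. C5 and S2 are both drawn as stereocentres. Breaking C4-S2 and C5-O6 opens the ring into two molecules. One is the diene, a four-carbon chain running C5, C1, C3, C4. C1-C5 rises to a double bond and C3-C4 rises to a double bond, while C1-C3 drops to a single bond. The chain has a methylene end at C4 and the aryl group at its other end, on C5. The C1-C5 double bond is drawn cis, with the aryl group on the same side as C3. The other molecule is sulfur dioxide: O6-S2 rises to a double bond, and S2 holds two doubly bound oxygens, O6 and the one that stood outside the ring. A reaction energy is the difference between the separate, relaxed molecules of the two sides; the comparison is of electronic energies in the gas phase; the geometries come from B3LYP-D3(BJ)/def2-SVP and stay the same at both levels. This step's reaction energy reads 5.2 kcal/mol at B3LYP/def2-SVP and 12.0 kcal/mol at B3LYP-D3(BJ)/def2-SVP; that is a shift of +6.8 kcal/mol. Among the 326 steps counted for this class, shifts run from +6.0 kcal/mol to +8.9 kcal/mol in eight cases of ten, with a median of +7.7 kcal/mol; among those counted, this step lies inside that span. With a further step of this class in hand, the class's rule gives its reaction energy at B3LYP-D3(BJ)/def2-SVP as the one at B3LYP/def2-SVP plus 7.7 kcal/mol, allowing 1.7 kcal/mol, that span's farthest reach from its median; that margin is on the change of level alone. This step by the rule: 5.2 kcal/mol plus 7.7 kcal/mol comes to 12.9 kcal/mol; the calculation at B3LYP-D3(BJ)/def2-SVP has 12.0 kcal/mol, 0.9 kcal/mol away, inside the margin.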